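`CCC(=O)C[c:6]1[n:2][n:5][n:4](C)[n:9]1>>CCC(=O)C[C:6]#[N+:9][N-:4]C.[N:2]#[N:5]`

`C[n:4]1[n:5][n:2][c:6](CC2OCCO2)[n:9]1>>C[N-:4][N+:9]#[C:6]CC1OCCO1.[N:5]#[N:2]`

Taken from left to right as drawn, the one reaction is a loss of dinitrogen from a 2-substituted tetrazole to a nitrile imine and so is the other.

One change between the two structures: the propanoyl member carries a propanoyl group, the 1,3-dioxolan-2-yl member a 1,3-dioxolan-2-yl group. Left-hand side, each member: one molecule, a five-membered ring of C6 and the four nitrogens N2, N5, N4 and N9, with a methyl group on N4 and a methylene carbon on C6. Right-hand side, each member: two molecules. One is dinitrogen, made of N2 and N5. The other is an open chain, the nitrile imine, with C6 joined to N9 and N9 joined to N4; N9 has a formal plus charge and N4 a formal minus charge. For both members, C6-N2 breaks and N4-N5 breaks, so the ring is gone. The right-hand side joins no new pair of atoms. What it has are two triple bonds, C6-N9 and N5-N2, which the ring does not have as drawn. The changed group sits on the methylene carbon, on each side. That carbon is bonded to C6, so the group is one atom further off than a neighbour of C6. In the propanoyl member the carbonyl carbon makes the attachment; in the 1,3-dioxolan-2-yl member, the ring carbon between the two oxygens.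

Neither kind of energy has structures of its own: structures and harmonic frequencies are those of B3LYP-D3(BJ)/def2-SVP; for both members the reaction energy is taken between the separate, relaxed molecules of the two sides, right-hand side less left-hand side; two reaction energies within 1.0 kcal/mol of each other are too close to call; otherwise the more negative one is named as the lower; neither the level nor the medium changes: each number is a reaction energy at B3LYP-D3(BJ)/def2-SVP in the gas phase; the conditions behind a free energy are an ideal gas at 1 atm for each molecule, and 298.15 K; one molecule ends as two in both reactions: translation and rotation are gained at the cost of vibration, a gain of entropy that the free energy counts and the electronic energy does not.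

In electronic energy the reaction energy of the propanoyl member is 27.8 kcal/mol and that of the 1,3-dioxolan-2-yl member 25.2 kcal/mol: a difference of 2.6 kcal/mol, and the 1,3-dioxolan-2-yl member lies lower.

The propanoyl member's reaction energy in free energy amounts to 11.6 kcal/mol, the 1,3-dioxolan-2-yl member's to 9.2 kcal/mol; the difference comes to 2.4 kcal/mol, and the lower value belongs to the 1,3-dioxolan-2-yl member.

The 1,3-dioxolan-2-yl member's reaction energy less the propanoyl member's equals the energy of an exchange on paper, in which the 1,3-dioxolan-2-yl member's reaction runs forwards and the propanoyl member's backwards.

The step from electronic energy to free energy changes the reaction energy of the propanoyl member by -16.2 kcal/mol and that of the 1,3-dioxolan-2-yl member by -16.0 kcal/mol; that takes the difference from -2.6 kcal/mol to -2.4 kcal/mol: a change of 0.2 kcal/mol.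

Within the class (46 counted pairs from 46 reactions), the median sizes are 16.2 kcal/mol for the shift of a reaction energy and 0.3 kcal/mol for the change of a difference; in eight pairs out of ten the change stays at 0.9 kcal/mol or less; ranking is possible in electronic energy for 29 pairs: in free energy the ranking comes out the same in 23, opposite in none, too close to call in 6; this pair is part of that count.

For a pair of the class that was not counted, take the difference as it stands in electronic energy and use that value in free energy: eight pairs out of ten stay within 0.9 kcal/mol; of the 29 ranked pairs the ranking survives in 23; single reaction energies are shifted at least twice as much, 16.2 kcal/mol against 0.3 kcal/mol in the median; the counts compare one setting with the other and give no verdict on the harmonic treatment.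

This pair's own difference changes by 0.2 kcal/mol between the two settings, within the rule's 0.9 kcal/mol; and the 1,3-dioxolan-2-yl member keeps the lower reaction energy from electronic energy to free energy.

How often such an estimate holds was counted on some computed cases of the class; for further cases it may hold less often.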